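Let us read this step from its structures: `C[Si](C)(C)[N:8]=[N+:7]=[N-:3].N#C[CH:2]=[CH2:6]>>C[Si](C)(C)[N:8]1[N:7]=[N:3][C@@H:2](C#N)[CH2:6]1`. The step drawn here, read from left to right, is a 1,3-dipolar cycloaddition of an azide to an alkene.

Which bonds have to be made, and which broken? Two bonds form: N8-C6 and N3-C2. No bond breaks in this step. N8-N7 drops to a single bond, and C6-C2 drops to a single bond.

What are the two molecules you are looking at? On the left stands trimethylsilyl azide, `C[Si](C)(C)[N:8]=[N+:7]=[N-:3]`. Its chain of three nitrogen atoms runs N8, N7, N3. N8 carries the silicon, and the silicon carries three methyl groups. As drawn, N7 bears a formal positive charge and N3 a formal negative charge. Beside it stands acrylonitrile, `[CH2:6]=[CH:2]C#N`. Its double bond joins C2 and C6. C6 is the methylene end, with two hydrogens. C2 bears one hydrogen and the cyano group, and the cyano group is drawn unchanged on both sides of the arrow.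

Which end of the azide meets which end of the alkene? Follow the labels and you have it: N8, the nitrogen with the silicon on it, bonds to the methylene end C6, and the terminal nitrogen N3 bonds to C2, the carbon with the cyano group.

And what is new in the product? It holds a new ring of five atoms, closed by N8-C6 and N3-C2. N8 now bears the trimethylsilyl group and two ring bonds, C2 is drawn with a defined configuration, and N7 and N3 carry no formal charge.

Both barriers are electronic energies in the gas phase, counted from the separated molecules, on geometries from B3LYP-D3(BJ)/def2-SVP. This step's barrier is 21.0 kcal/mol at B3LYP/def2-SVP and 14.7 kcal/mol at B3LYP-D3(BJ)/def2-SVP: it moves by -6.3 kcal/mol. In its class, 443 steps computed alike, the same change comes to -7.8 kcal/mol in the median and to between -9.4 kcal/mol and -6.3 kcal/mol in eight of ten: this step lies at the upper edge of that span. What to allow for on a next step of this class computed alike: 1.6 kcal/mol around the barrier at B3LYP/def2-SVP with the class's median added, as in eight of ten or more of these steps. This step's own sum, 13.2 kcal/mol, misses its barrier at B3LYP-D3(BJ)/def2-SVP by 1.5 kcal/mol: within the allowance.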